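Read the groups off the reaction as drawn, `COC(=O)[C:8](C)=[N+:6]=[N-:7].FC(F)(F)[C:1]#[CH:2]>>COC(=O)[C@:8]1(C)[N:6]=[N:7][CH:2]=[C:1]1C(F)(F)F`. In the diazo compound, C8 carries two groups: a methyl group and a methyl ester group, whose carbonyl carbon is bonded directly to C8. In the alkyne, C1 carries a trifluoromethyl group and C2 carries one hydrogen. As drawn, from left to right, this step is a 1,3-dipolar cycloaddition of a diazo compound to an alkyne.

The diazo compound `COC(=O)[C:8](C)=[N+:6]=[N-:7]` brings a chain of three reacting atoms: C8 is double-bonded to N6, and N6 is double-bonded to N7. As drawn, N6 has a formal positive charge and N7 a formal negative charge, and the molecule as a whole is neutral. The alkyne `[CH:2]#[C:1]C(F)(F)F` brings two reacting atoms, C1 and C2, joined by a triple bond. It is a terminal alkyne, with the trifluoromethyl group at one end and the hydrogen at the other.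

Two bonds form: C8-C1 and N7-C2. The carbon with the trifluoromethyl group is thus the one bonded to C8, and the carbon with the hydrogen is the one bonded to the end nitrogen. C8-N6 drops to a single bond. C1-C2 drops to a double bond. N6-N7 is drawn as a double bond on both sides of the arrow, and the formal charges on N6 and N7 are absent from the product. No atom leaves and no bond breaks as drawn, and no bond inside the methyl group, the methyl ester group or the trifluoromethyl group changes. What is new in the product `COC(=O)[C@:8]1(C)[N:6]=[N:7][CH:2]=[C:1]1C(F)(F)F` is a ring through C8, N6, N7, C2 and C1, in which C8 now bears four different groups and is drawn as a stereocentre.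

B3LYP-D3(BJ)/def2-SVP for energies, geometries and harmonic frequencies alike, ideal gases at 298.15 K and 1 atm each; in this class two molecules meet at the saddle point, and barriers count from the separated molecules. The Gibbs free energy of activation is the electronic barrier plus the changes in zero-point energy and thermal enthalpy, plus the entropy term, which is minus the temperature times the change in entropy. The barrier goes from 8.8 kcal/mol in electronic energy to 22.3 kcal/mol in free energy: by +13.5 kcal/mol. Two molecules become one unit at the saddle point, so free motion turns into vibration: the entropy term alone comes to +13.2 kcal/mol. In the 227 reactions counted for this class the median correction is +12.8 kcal/mol, four in five from +11.6 kcal/mol to +14.4 kcal/mol; here it lies inside that range. Adding 12.8 kcal/mol to the electronic barrier of each of these reactions gave the one in free energy to within 1.6 kcal/mol in at least four cases in five: the margin to keep. Here: 21.6 kcal/mol by the sum, 22.3 kcal/mol by the calculation: 0.7 kcal/mol apart, inside the margin.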